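Which groups sit on the reacting atoms? The reaction as drawn is `O=C[C@H:1]([F:3])[CH2:7][SiH3:6]>>O=C[CH:1]=[CH2:7].[F:3][SiH3:6]`. C1 is a stereocentre carrying F3, one hydrogen and a formyl group, and it is joined to C7. C7 is a methylene carbon whose remaining substituent is the silyl group around Si6, which bears three hydrogens. F3 and Si6 stand on neighbouring carbons.

The step drawn here, read from left to right, is a four-centre beta-elimination of a 2-substituted ethylsilane.

Which bonds change, and between which atoms? C1-F3 breaks, Si6-C7 breaks, and Si6-F3 forms.

What is new in the products? In `[CH2:7]=[CH:1]C=O`, C7-C1 rises to a double bond, with C7 now a terminal methylene carbon. In `[F:3][SiH3:6]`, Si6 bears F3 and three hydrogens.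

Gas phase, electronic energies, barriers from the reactant at its lowest located minimum; the geometries come from B3LYP-D3(BJ)/def2-SVP.

From B3LYP-D3(BJ)/def2-SVP to ωB97M-V/def2-TZVP this step's barrier goes from 36.9 kcal/mol to 35.7 kcal/mol: by -1.2 kcal/mol.

Of its class 114 steps are computed alike: for them that move has a median of +1.3 kcal/mol, and eight of ten lie between -1.9 kcal/mol and +3.1 kcal/mol: this step lies inside that span.

Here the allowance outweighs the class's median move, +1.3 kcal/mol; the barrier at ωB97M-V/def2-TZVP of a next step computed alike is estimated by its barrier at B3LYP-D3(BJ)/def2-SVP with the class's median added, give or take 3.2 kcal/mol: eight of ten or more of the counted steps lay inside.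

With nothing added this step's barriers at B3LYP-D3(BJ)/def2-SVP and at ωB97M-V/def2-TZVP lie 1.2 kcal/mol apart; the sum with the median, 38.2 kcal/mol, is 2.5 kcal/mol off, within the allowance; on this step the median added makes the miss larger, not smaller.

The 114 steps counted do not include this step.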